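`O=[C:9]1[CH2:8][CH:1]=[C:4](C2CC2)[C@H:2](c2ccccc2)[O:3]1`

Two bonds have to break here, C8-C9 and C2-O3, and no new bond forms between atoms that were apart in the starting ring. The other changes are changes of order between atoms already joined: C8-C1 rises to a double bond, C4-C2 rises to a double bond, O3-C9 rises to a double bond, and C1-C4 drops to a single bond.

The starting material is `O=C1CC=C(C2CC2)[C@H](c2ccccc2)O1`, with labels `O=[C:9]1[CH2:8][CH:1]=[C:4](C2CC2)[C@H:2](c2ccccc2)[O:3]1`. It is a six-membered cyclic ester. Going round the ring from the carbonyl carbon C9, I meet C8, a methylene, then C1, which carries one hydrogen, then C4, then C2, then the ring oxygen O3, which is bonded to C9 again. C1 and C4 are the two alkene carbons of the ring. C4 carries a cyclopropyl group and has no hydrogen. C2 carries a phenyl group and one hydrogen, and it is the one stereocentre of the molecule. C9 also carries the carbonyl oxygen, which stays outside the ring.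

Two molecules come out. One is carbon dioxide, `O=[C:9]=[O:3]`, built from C9, O3 and the carbonyl oxygen. The other is the diene `C=C/C(=C/c1ccccc1)C1CC1`, with labels `c1ccc(/[CH:2]=[C:4](\C2CC2)[CH:1]=[CH2:8])cc1`. Its four-carbon chain runs C8, C1, C4, C2. C8 is now a terminal methylene, and C1 still has its one hydrogen. The cyclopropyl group stays on C4, now an inner carbon of the diene. The phenyl group stays on C2, now the far end of the chain, so C2 is no stereocentre any more. Neither group has a bond of its own that changes, and both rings come through intact.

For this reaction's class there is a card, counted over 55 reactions that we computed ourselves; as drawn, each is a retro-hetero-Diels-Alder loss of carbon dioxide from a 3,6-dihydro-2-pyranone to a diene, and each has a path that joins its two ends; all of them are computed here along the path that forms the new stereogenic double bond in the (Z) form, and start from a 3,6-dihydro-2-pyranone with groups at position 6 and on the double bond. At ωB97M-V/def2-TZVP//B3LYP-D3(BJ)/def2-SVP in the gas phase, all energies are electronic; a barrier counts from the minimum at the reactant end of the path. The card's median barrier is 46.4 kcal/mol, and eight of ten of its barriers lie between 42.1 kcal/mol and 50.2 kcal/mol. The card's test on itself: each member is left out in turn and given the median of the others; the mean absolute error is 2.9 kcal/mol, and 31% of the estimates lie within two kcal/mol. For this reaction the estimate, the median of the other members, is 46.5 kcal/mol. The calculation gives a barrier of 41.5 kcal/mol. This barrier lies under the lower end of the span in which eight of ten of the card's barriers lie. The estimate is 5.0 kcal/mol too high; this miss is larger than the card's mean error, 2.9 kcal/mol. At the saddle point, C8-C9: between 1.72 Å and 1.79 Å in eight of ten of the card's reactions, 1.76 Å by the card's estimate, 1.73 Å in the calculation; C2-O3: between 2.19 Å and 2.29 Å in eight of ten of the card's reactions, 2.25 Å by the card's estimate, 2.25 Å in the calculation. As judged by how far its bonds have changed, the saddle point is central.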